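`[F:8][C:4][F:1].CCOC(C)(C)[C:2]#[CH:5]`

The question: which bonds have to be made and broken among C4, C2 and C5 in `[F:8][C:4][F:1].CCOC(C)(C)[C:2]#[CH:5]>>CCOC(C)(C)[C:2]1=[CH:5][C@:4]1([F:8])[F:1]`, and what stands on each side of the arrow?

As drawn, from left to right, this step is an addition of a singlet carbene to an alkyne (a cyclopropene forms).

Two bonds have to be made, C4-C5 and C4-C2, and both new bonds end at the same atom, C4. The one bond drawn differently on the two sides is C5-C2: a triple bond on the left of the arrow and a double bond on the right. No pair of atoms bonded on the left comes apart on the right.

On the left, `[F:8][C:4][F:1]` is difluorocarbene: a single carbon, C4, bearing the fluorine atoms F8 and F1, with two bonds and no formal charge drawn. Its partner `[CH:5]#[C:2]C(C)(C)OCC` is a terminal alkyne. Its end carbon, C5, bears one hydrogen atom. Its inner carbon, C2, bears a tertiary ether group, a carbon with two methyl groups and an ethoxy group.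

On the right stands one molecule, `CCOC(C)(C)[C:2]1=[CH:5][C:4]1([F:8])[F:1]`, a cyclopropene. Its ring has three atoms. C4 has four bonds on the right and two on the left.

For both reaction energies the reactant side's energy is taken off the product side's: a difference between the separate, relaxed molecules of the two sides; throughout this class two molecules become one; the level is B3LYP-D3(BJ)/def2-SVP in the gas phase, for geometries and harmonic frequencies too. For this step the calculation gives a reaction energy of -57.8 kcal/mol in electronic energy and of -54.0 kcal/mol with zero-point energy: its correction is +3.8 kcal/mol. Every vibration keeps some energy even at absolute zero, its zero-point energy; one molecule made from two has more vibrations than the two had together. For the 22,029 computed steps of whatever class in which two molecules become one, the largest with 28 non-hydrogen atoms, the corrections centre on a median of +4.5 kcal/mol, with four in five between +3.4 kcal/mol and +5.6 kcal/mol; a step of an unknown class can go by this: add 4.5 kcal/mol to its electronic reaction energy, give or take 1.1 kcal/mol. That count is mostly of cycloadditions, though, and a whole class of any kind can lie outside its margin. The 239 steps counted for this class have their median correction at +3.7 kcal/mol, and four in five of the corrections lie between +3.4 kcal/mol and +3.9 kcal/mol; this step's own correction lies inside that range. Knowing the class sharpens the estimate: add 3.7 kcal/mol to the electronic reaction energy of a further step to reach the one with zero-point energy, margin 0.3 kcal/mol, that range's farthest reach from its median; it is the correction's spread that the margin measures: how accurate the reaction energy is at this level is another matter. This step by the coarser rule: -53.3 kcal/mol, against -54.0 kcal/mol from the calculation, a gap of 0.7 kcal/mol, inside that rule's margin of 1.1 kcal/mol. With the class known, -57.8 kcal/mol plus 3.7 kcal/mol comes to -54.1 kcal/mol, which leaves 0.1 kcal/mol to the computed -54.0 kcal/mol, inside the class's margin of 0.3 kcal/mol; here the class's rule comes nearer. This step's electronic reaction energy is better taken from ωB97M-V/def2-TZVP, which on the same geometries gives -51.2 kcal/mol.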